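Which bonds between labelled atoms have to be made and broken in `N[C:7](C[C:2](=O)[OH:8])=[O:5]>>N[C:7]1([OH:8])C[C:2](=O)[O:5]1`? The steps classed with this one are steps that start from one molecule, taken from two public data sets and computed anew; they share one pattern of bonds with it: two carbon-oxygen bonds form, a carbon-oxygen bond breaks and a carbon-oxygen double bond becomes a single bond. Of a structure only the changing bonds, and which of them have an atom in common, decide on membership; 10 non-hydrogen atoms is the largest member's size.

What is the starting molecule? It is one open chain, the monoamide of malonic acid, in which a methylene carbon joins two carbonyl carbons. C7 is the amide carbon: it bears the amino group and, through a double bond, O5. C2 is the acid carbon: it bears a doubly bound oxygen and the hydroxyl oxygen O8.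

What happens at O8? C2-O8 breaks and C7-O8 forms, and O8 carries its hydrogen from C2 over to C7.

What happens at O5? C2-O5 forms, and C7-O5 drops to a single bond. O5 takes the place on C2 that O8 has given up.

What shape do the reacting atoms take at the saddle point? C7, O8, C2 and O5 form a ring of four atoms there.

What is new in the product? It holds a lactone ring of four atoms, closed by O5 between C7 and C2, with the methylene carbon as its fourth member. C7 now bears the amino group and the hydroxyl oxygen O8 on that ring.

The geometries come from B3LYP-D3(BJ)/def2-SVP; the barriers, electronic energies in the gas phase, count from the minimum at the reactant end of the path.

Between M06-2X/def2-TZVP and ωB97M-V/def2-TZVP this step's barrier moves by -3.9 kcal/mol: from 80.0 kcal/mol to 76.1 kcal/mol. The class's own record, 72 steps computed alike: a median move of -3.0 kcal/mol, eight of ten from -3.9 kcal/mol to -2.4 kcal/mol: this step lies at the lower edge of that span. The barrier at ωB97M-V/def2-TZVP of a next step computed alike is estimated by its barrier at M06-2X/def2-TZVP with the class's median added, give or take 0.9 kcal/mol: it held in eight of ten or more of these steps. Left as it stands, this step's 80.0 kcal/mol at M06-2X/def2-TZVP lies 3.9 kcal/mol from its barrier at ωB97M-V/def2-TZVP; the class's median added gives a sum of 77.0 kcal/mol, 0.9 kcal/mol away: within the allowance. This step is one of the 72 steps counted.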